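What the forecaster could see was the two drawn reactants, the drawn product and the list of bonds that change; what it could not see was any energy, any length, or anything else about the saddle point. The reactants are `C[CH:1]=[C:7](O)O` and `C[C:4](C)=[CH2:2]`, and the product is `C[CH:1]1[C:7](O)(O)[CH2:2][C:4]1(C)C`. In the drawings C7 carries the two hydroxyl groups and C1 a methyl group, while C4 carries two methyl groups and C2 is a methylene end. C4-C1 forms and C2-C7 forms, so a four-membered carbon ring closes in the product. C4-C2 drops to a single bond, and C7-C1 drops to a single bond.

The forecaster reasoned that two alkenes closing onto each other would have no good orbital match. It reasoned that neither partner would draw electrons from the other, so it expected no polar help and a barrier to suit. For the two new bonds the forecaster reasoned from the carbon centres that would be left over. If C2-C7 were made, the leftover centres would be C4 and C1, and the forecaster judged these to be acceptable places for unpaired electrons. If C4-C1 were made, the forecaster thought a primary centre at C2 would be the poorer result, and it expected this bond to be the harder one to make. It therefore expected C2-C7 to be close to a finished bond at the transition state and C4-C1 to be still long. With such an uneven pair the forecaster concluded that the transition state would be central.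

The RGD1 data set gives the saddle point and the energies: electronic energies at B3LYP-D3/TZVP in the gas phase, each side as the set optimised it, each molecule on its own. Ours, on the set's geometries, are the bond orders (Wiberg, IAO basis) and the IAO charges, at B3LYP-D3(BJ)/def2-SVP. The set assigned the saddle point to this reaction with a trained classifier, and it reports no path followed from it at a DFT level.

The four reacting atoms form a ring of four at the saddle point. Its geometry has C4-C1 measuring 2.10 Å at the transition state. For this bond, the forecast of 2.45 Å for C4-C1 was 0.35 Å too long. On the opposite side of the ring the optimised structure has C2-C7 measuring 2.26 Å. The forecast of 1.62 Å for C2-C7 was 0.64 Å too short.

The bond orders tell how much bonding sits at these distances: C4-C1 stands at 42% of its change in bond order, and C2-C7 stands at 27% of its change in bond order. The two former double bonds appear as C4-C2 with a bond order of 1.19 and C7-C1 with a bond order of 1.10. Averaged over the pair of new bonds, the two forming bonds have made 35% of their change in bond order on average. As to where the saddle point stands between the two sides: the blind forecast that the transition state would be central does not hold: this is an early transition state.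

Now the energies. The calculation finds a reaction energy that comes to -18.9 kcal/mol. For the back reaction there is a reverse barrier of 81.0 kcal/mol above the product. In the forward direction the data set has a 62.1 kcal/mol barrier above the separate reactants. On that height, the blind forecast of 66.0 kcal/mol for the barrier was 3.9 kcal/mol too high.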